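What stands at the reactant end of the path, before any bond has started to change? There are two separate molecules, an open chain of three nitrogen atoms and a two-carbon alkene, and the change as drawn is `C/[N:6]=[N+:8](\C)[N-:9]C.[CH2:2]=[CH2:5]>>C[N:6]1[N:8](C)[N:9](C)[CH2:5][CH2:2]1`.

As drawn, from left to right, this step is a 1,3-dipolar cycloaddition of an azimine to an alkene.

How are the three nitrogen atoms of the azimine joined? N6 is bonded to N8 by a double bond, and N8 is bonded to N9 by a single bond, so N8 stands in the middle of the chain. N8 carries the formal positive charge and N9 the formal negative charge, while N6 is drawn neutral.

What sits on the reacting atoms? Each of the three nitrogen atoms bears one methyl group, so N6 and N9, the two ends of the chain, each have a methyl group and N8 as neighbours. The middle atom N8 has a methyl group of its own. On the other partner, C2 and C5 are methylene ends, each with two hydrogens and joined only to the other carbon. The alkene bears no substituent.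

Which bonds are new? Two bonds form: N6-C2 forms at one end of the chain, and N9-C5 forms at the other. Nothing is cut in this step, and every atom keeps the neighbours it had at the start.

Which of the existing bonds change in the drawing? N6-N8 drops to a single bond, and C2-C5 drops to a single bond. N8-N9 is drawn as a single bond on both sides of the arrow.

What does the product look like? It is one molecule with a saturated ring of five atoms, running N6, N8, N9, C5, C2 and back to N6. The three nitrogen atoms lie next to each other in the ring, each still bearing its methyl group, and the two methylene groups complete it. The formal charges of the chain are gone.

What lies between the two ends? A path was followed from the saddle point down to both of them, and at the saddle point the reacting atoms N6, N8, N9, C5 and C2 form a ring of five atoms.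

A bond's progress is the share made of its change in Wiberg bond order from end to end of the path; the energies, electronic, in the gas phase, at B3LYP-D3(BJ)/def2-SVP, count from the complex of the two partners. The barrier comes to 20.1 kcal/mol, the reaction energy to -23.3 kcal/mol. The saddle point in numbers: N6-C2 2.10 Å (bond order 0.42) and N9-C5 2.14 Å (bond order 0.40).

At the saddle point the two forming bonds have come 41% of their way on the mean; its class, 45 steps computed alike, has a median of 39%, with eight of ten from 35% to 41%: this step lies at the upper edge of that span. Up to a reaction energy of -26.9 kcal/mol, their median, these steps make up the more downhill half, with saddle points at a median of 38%; the other half at 40%: in this class the bonds have come less far at the saddle points of the more downhill steps; this step is of the less downhill half. The 87 classes computed alike, cut in three by their median reaction energies: in the most downhill third (-107.9 kcal/mol to -31.5 kcal/mol) the classes' saddle points lie at a median of 27%, in the middle third at 39%, in the third at the uphill end (-9.5 kcal/mol to +39.7 kcal/mol) at 51%; this step's class, at -26.9 kcal/mol, is of the middle third; for related steps textbooks know this direction, the more downhill the earlier the saddle point, as the Hammond postulate.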